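Groups round the reacting atoms, as drawn. In `CO[B:1](OC)[CH2:7]/[CH:5]=[CH:8]\C` boron, B1, carries two methoxy groups and a methylene carbon, C7. C7 is joined to C5, and C5 is double-bonded to C8, which bears a hydrogen and a methyl group. The double bond is drawn cis: the methyl group on C8 and C7 stand on the same side of it. In `C=C[CH:4]=[O:6]` the aldehyde carbon C4 carries a hydrogen and a vinyl group, and O6 is double-bonded to C4. The product side as drawn is `C=C[C@@H:4]([C@H:8](C)[CH:5]=[CH2:7])[O:6][B:1](OC)OC`. As drawn, from left to right, this step is an allylboration of an aldehyde.

Now the bonds, going round the labelled atoms. Two bonds form: C8-C4 is the new carbon-carbon bond, joining the methyl-bearing carbon of the chain to the aldehyde carbon, and B1-O6 is the new boron-oxygen bond. One bond breaks: C7-B1 is lost, and boron no longer sits on carbon. Three further bonds change order. C5-C7 rises to a double bond, C8-C5 drops to a single bond, and O6-C4 drops to a single bond. At the saddle point B1, C7, C5, C8, C4 and O6 form a ring of six atoms, a chair. The vinyl group on C4 and the two methoxy groups carry no label, and none of their bonds is on the list of changes.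

New in the product: C4 now bears O6 and C8 beside its hydrogen and vinyl group, C8 bears a new vinyl group made of C5 and C7 beside its hydrogen and methyl group, and B1 bears three oxygens. C4 and C8 are both drawn as stereocentres.

Both barriers are electronic energies in the gas phase, counted from the complex of the two partners, on geometries from B3LYP-D3(BJ)/def2-SVP. The two molecules first bind to a complex that lies 10.3 kcal/mol below them at B3LYP-D3(BJ)/def2-SVP; from the separated molecules the saddle point stands at 1.0 kcal/mol: the barriers here count from the complex, where the climb starts. One caution: in a basis of this size each partner borrows the other's basis functions once the two are close, which lowers the complex and the transition state by a few kcal/mol against the separated molecules (basis-set superposition). The barrier of this step: 11.3 kcal/mol at B3LYP-D3(BJ)/def2-SVP; 14.9 kcal/mol at ωB97M-V/def2-TZVP; the move, +3.6 kcal/mol. Eight of ten of the 112 steps of its class computed alike show a move between +2.6 kcal/mol and +4.8 kcal/mol, with a median of +3.5 kcal/mol: this step lies inside that span. The barrier at B3LYP-D3(BJ)/def2-SVP with the class's median added came within 1.3 kcal/mol of the barrier at ωB97M-V/def2-TZVP in eight of ten or more of these steps: allow for as much on a next step of the class. On this step itself 11.3 kcal/mol with the median added gives 14.8 kcal/mol, 0.1 kcal/mol from the 14.9 kcal/mol at ωB97M-V/def2-TZVP: within that allowance; taken as it is, the barrier at B3LYP-D3(BJ)/def2-SVP misses that at ωB97M-V/def2-TZVP by 3.6 kcal/mol; this step is itself among the 112 steps counted.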